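What actually happens between this amine borane and this imine, bond by bond?

Let us take it slowly and begin with what the drawings tell you. The amine borane is `[BH3-:4][NH3+:1]`. Boron B4 and nitrogen N1 are joined to each other, and each bears a formal charge: negative on B4, positive on N1. B4 carries three hydrogens, one of them named H4. N1 also carries three hydrogens, one of them named H1. The other four hydrogens have no labels and stay where they are. Now the imine, `C/[N:6]=[CH:8]/C1CCC1`. Its double bond joins N6 to C8. N6 carries a methyl group. C8 carries one hydrogen and a ring. That ring has four carbon atoms.

Here is the whole reaction as drawn: `[BH3-:4][NH3+:1].C/[N:6]=[CH:8]/C1CCC1>>[BH2:4][NH2:1].C[NH:6][CH2:8]C1CCC1`. As drawn, from left to right, this step is a transfer of two hydrogens from an amine borane to an imine.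

Compare the two sides atom by atom. H1 sits on N1 at the left and on N6 at the right: H1-N1 breaks and H1-N6 forms. H4 sits on B4 at the left and on C8 at the right: B4-H4 breaks and H4-C8 forms. The pairing is worth fixing in your mind: the hydrogen from nitrogen goes to nitrogen, and the hydrogen from boron goes to carbon. C8-N6 drops to a single bond. On the right, the methyl group still stands on N6, the ring still stands on C8, and C8 now carries two hydrogens. B4 and N1 each keep two hydrogens, and their formal charges are gone.

So there are four bonds to follow, and the drawings leave several questions open. Where along the path does the transition state lie? How high is it? How do the two bonds of each moving hydrogen stand at that point? Does the path run in one stage or in several?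

For the numbers you need two conventions. Unless something else is named, an energy here is an electronic energy at B3LYP-D3(BJ)/def2-SVP in the gas phase, and a barrier is counted from the complex of the two partners. Also, by bond order is meant the Wiberg bond order in the IAO basis, by charge the IAO charge.

Go to the saddle point and watch H1 with its bonds to N1 and N6, and H4 with its bonds to B4 and C8. The transition state lies at 40% of the stretch of the path in which the bonds change. 40% into the stretch of the path in which the bonds change, the electronic energy at B3LYP-D3(BJ)/def2-SVP in the gas phase stands at 18.9 kcal/mol above the complex of the two partners; H1-N6 is 1.29 Å long (bond order 0.44), H4-C8 is 1.62 Å long (0.26), H1-N1 is 1.29 Å long (0.46), B4-H4 is 1.33 Å long (0.66).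

The climb to this saddle point is a barrier in electronic energy above the complex of the two partners at B3LYP-D3(BJ)/def2-SVP in the gas phase that comes to 18.9 kcal/mol. Beside it stands a barrier in electronic energy above the complex of the two partners at ωB97M-V/def2-TZVP//B3LYP-D3(BJ)/def2-SVP in the gas phase that comes to 22.6 kcal/mol.

How should you read the position of that saddle point? Judged by how far the bond changes have come, the transition state is early.

Now take each moving hydrogen in turn. For H1, H1-N1 and H1-N6 are about equally far along at the transition state. For H4, B4-H4 and H4-C8 are about equally far along at the transition state.

As for the number of stages, the path has a single stage.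

Now go past the saddle point and look at the same four bonds once more. 95% into the stretch of the path in which the bonds change, the electronic energy at B3LYP-D3(BJ)/def2-SVP in the gas phase stands at 9.6 kcal/mol below the complex of the two partners; H1-N6 is 1.02 Å long (bond order 0.88), H4-C8 is 1.12 Å long (0.85), H1-N1 is 2.03 Å long (0.04), B4-H4 is 1.90 Å long (0.08). At 95% of that stretch the path is not yet at its end: the energy there lies 6.6 kcal/mol above the minimum at the product end of the path. The step has a reaction energy in electronic energy between the minima at the two ends of the path at B3LYP-D3(BJ)/def2-SVP in the gas phase that comes to -16.2 kcal/mol.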